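`[H]/[N:8]=[C:7](\C)[C:1](N)=[C:3](C)C`

Which bonds change as this open-chain molecule closes to a ring, and what margin does the barrier of such a step call for on a further step of its class? The ring of atoms in which the bonds change holds four atoms at the saddle point, C3, N8, C7 and C1, in the reaction `[H]/[N:8]=[C:7](\C)[C:1](N)=[C:3](C)C>>C[C:3]1(C)[NH:8][C:7](C)=[C:1]1N`. In this step a carbon-nitrogen bond forms, a carbon-carbon single bond becomes a double bond, a carbon-carbon double bond becomes a single bond and a carbon-nitrogen double bond becomes a single bond; the steps of its class, steps that start from one molecule, taken from a public data set and computed anew, all share this pattern of bonds between the same elements. Of a structure only the changing bonds, and which of them have an atom in common, decide on membership; 9 non-hydrogen atoms is the largest member's size. The reactant is an open chain. N8 bears one hydrogen and is doubly bonded to C7. C7 carries a methyl group and is singly bonded to C1. C1 carries an amino group and is doubly bonded to C3, and C3 carries two methyl groups. N8 and C3 stand at the two ends of this chain of four atoms, and they are the atoms that join: C3-N8 forms. C1-C3 drops to a single bond, C1-C7 rises to a double bond and C7-N8 drops to a single bond. The product has a new four-membered ring of three carbon atoms and one nitrogen atom. In it N8 bears its hydrogen and two single bonds, C3 bears two methyl groups and two single ring bonds, and the new double bond joins C1, with its amino group, to C7, with its methyl group. B3LYP-D3(BJ)/def2-SVP, gas phase, for energies, geometries and harmonic frequencies alike; in this class one molecule passes through the saddle point, and both barriers count from the minimum at the reactant end of the path. Zero-point energy is what a molecule's vibrations keep at absolute zero; a barrier takes in its change from starting point to saddle point. This step's barrier is 44.7 kcal/mol in electronic energy and 43.1 kcal/mol with zero-point energy: a correction of -1.6 kcal/mol. Counted over 212 of the class's steps, the correction has a median of -1.3 kcal/mol; the middle four fifths reach from -2.0 kcal/mol to -0.8 kcal/mol; the step told here lies inside that range. With 1.3 kcal/mol taken off, the electronic barrier met the barrier with zero-point energy within 0.7 kcal/mol in at least four of five counted steps; the same serves for a further step of the class. Checked on this step itself: 43.4 kcal/mol from the rule, 43.1 kcal/mol from the calculation, a distance of 0.3 kcal/mol, inside the margin.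

How often such an estimate holds was counted on some computed cases of the class; for further cases it may hold less often.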